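The reactant `N[CH2:2][C@H:5](N)[CH2:1][CH:8]=O` is a four-carbon chain. C8 is the carbon of the aldehyde group and is joined to the methylene carbon C1. C1 is joined to C5, which bears an amino group. C5 is joined to the methylene carbon C2, and C2 carries the second amino group. With labels the step is written `N[CH2:2][C@H:5](N)[CH2:1][CH:8]=O>>N[CH:5]=[CH2:1].N[CH2:2][CH:8]=O`.

Which bonds must change? C2-C8 forms. C5-C2 breaks, and C1-C8 breaks. C5-C1 rises to a double bond, which leaves `C=CN` as one product. The formyl carbon ends up on C2 in the other product, `NCC=O`. The four reacting carbons make up a ring of four atoms at the transition state.

What would one expect from the drawn structures alone? The forecaster reasoned that a four-centre exchange of two single bonds has no lone pair inside the ring of changing bonds to ease it. It reasoned that the amino groups could help only at the edges of that ring. The barrier was therefore expected to be very high. The forecaster thought that the formyl group would steady a carbon partly freed from C1, so it expected C1-C8 to change before C2-C8. The forecaster pictured breaking running in front of forming, so the path should have two stages over one saddle point. The forecaster judged the breaking and forming bonds to be alike in strength, so the transition state should be central.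

Two conventions come before the numbers. For the bonds, bond orders are Wiberg bond orders in the IAO basis. For the energies, barriers are counted from the minimum at the reactant end of the path; unless something else is named they are given in electronic energy, in the gas phase, at B3LYP-D3(BJ)/def2-SVP.

Where do the four carbons stand in the middle of the bond changes? The thing to look at is how C8 sits between its old partner C1 and its new partner C2, and what remains between C5 and C2. In the calculation, at 50% of the stretch of the path in which the bonds change the electronic energy at B3LYP-D3(BJ)/def2-SVP in the gas phase is 66.2 kcal/mol above the minimum at the reactant end of the path, with C2-C8 at 2.06 Å (bond order 0.44), C5-C2 at 2.52 Å (0.23), C1-C8 at 1.56 Å (0.87).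

Where is the top of the path? Just beyond that point: the transition state lies at 55% of the stretch of the path in which the bonds change. On its position, the blind forecast that the transition state would be central holds: judged by how far the bond changes have come, the transition state is central.

How high is the top? The path's own level yields a 67.1 kcal/mol barrier in electronic energy above the minimum at the reactant end of the path at B3LYP-D3(BJ)/def2-SVP in the gas phase. An energy at the second level on the same geometries comes out as a 72.4 kcal/mol barrier in electronic energy above the minimum at the reactant end of the path at ωB97M-V/def2-TZVP//B3LYP-D3(BJ)/def2-SVP in the gas phase. Regarding the height, the blind forecast of 68.0 kcal/mol for the barrier in electronic energy above the minimum at the reactant end of the path at B3LYP-D3(BJ)/def2-SVP in the gas phase was 0.9 kcal/mol too high, which counts as a hit.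

What is there to see past the saddle point? The bond to watch now is the one that still ties the formyl carbon to the future alkene. On the product side, at 76% of the stretch of the path in which the bonds change the electronic energy at B3LYP-D3(BJ)/def2-SVP in the gas phase is 50.0 kcal/mol above the minimum at the reactant end of the path, with C2-C8 at 1.63 Å (bond order 0.90), C5-C2 at 2.67 Å (0.00), C1-C8 at 1.86 Å (0.45).

In which sequence do the two bonds at C8 change? Their midpoints can be set side by side: C2-C8 is half changed at 52% of the stretch of the path in which the bonds change, and C1-C8 is half changed at 73% of that stretch. As for the sequence, the blind forecast that C1-C8 would change before C2-C8 along the path does not hold: along the path C2-C8 changes before C1-C8.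

What of the third bond, the one between the two amine-bearing carbons? For this pair, along the path C1-C8 lags behind C5-C2.

Does the path divide into separate stages? The blind forecast that the path would run in two stages does not hold: the path runs in one stage.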